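`COC(=O)[c:3]1[n:6][cH:11][cH:5][n:9][n:8]1.CS[CH:10]=[CH2:7]`

Notes on this step, groups first. The methyl ester group sits on C3 of the azine `COC(=O)[c:3]1[n:6][cH:11][cH:5][n:9][n:8]1`, between N6 and N8, while C5, between C11 and N9, carries a hydrogen. In the alkene `CS[CH:10]=[CH2:7]` the methylthio group sits on C10, and C7 is the methylene end. The product side is `COC(=O)[C@:3]12[N:6]=[CH:11][C@H:5]([N:9]=[N:8]1)[CH2:7][C@H:10]2SC`. The step drawn here, read from left to right, is a Diels-Alder reaction of an azine with an alkene.

The azine ring has six atoms, three of them nitrogen. C3 and C5 lie opposite each other in that ring, with two atoms between them on either path. On the product side two bonds are new: C3-C10 and C5-C7. C10-C7 drops to a single bond. C3-N8, C3-N6, N9-C5 and C11-C5 each drop to a single bond as well. N8-N9 rises to a double bond, and N6-C11 rises to a double bond. The product is a bicycle with C3 and C5 as bridgeheads, linked by three two-atom bridges: N6 and C11, N8 and N9, C10 and C7. C3 now holds the ester group, N6, N8 and C10, and no hydrogen. C10 holds the methylthio group, a hydrogen, C3 and C7. C7 has two hydrogens. The product is drawn with a defined configuration at C3, C5 and C10.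

The geometries come from B3LYP-D3(BJ)/def2-SVP and stay the same at both levels; by reaction energy is meant the difference between the separate, relaxed molecules of the two sides; the comparison is of electronic energies in the gas phase. From M06-2X/def2-TZVP to ωB97M-V/def2-TZVP this step's reaction energy goes from -17.9 kcal/mol to -21.1 kcal/mol: the reaction energy shifts by -3.2 kcal/mol. Over 586 counted steps of this class, the median shift is -3.1 kcal/mol and eight of ten fall between -3.7 kcal/mol and -2.6 kcal/mol; this step is among those counted and lies inside that span. With a further step of this class in hand, the reaction energy at ωB97M-V/def2-TZVP is estimated as the one at M06-2X/def2-TZVP less 3.1 kcal/mol, with a margin of 0.6 kcal/mol (how far that span reaches from its median); it is the shift's spread that the margin measures: how near either level comes to the true value is another matter. On this step: -17.9 kcal/mol less 3.1 kcal/mol gives -21.0 kcal/mol; the calculation at ωB97M-V/def2-TZVP has -21.1 kcal/mol, 0.1 kcal/mol away, inside the margin.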